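What is "the barrier" of the step `C[N+:4](=[CH2:5])[N-:9]C(=O)C(F)(F)F.c1cc([C:7]#[CH:3])ccn1>>C[N:4]1[CH2:5][CH:3]=[C:7](c2ccncc2)[N:9]1C(=O)C(F)(F)F`, given that one saddle point can be quoted as several numbers?

In `C[N+:4](=[CH2:5])[N-:9]C(=O)C(F)(F)F`, N4 carries a methyl group and a formal positive charge and is doubly bonded to the methylene end C5, while N9 carries a formal negative charge and a carbonyl group, whose carbon bears a trifluoromethyl group. In `c1cc([C:7]#[CH:3])ccn1`, C3 is the terminal alkyne carbon with its one hydrogen, and C7 carries the pyridine ring. Two bonds form, C5-C3 and N9-C7. C5-N4 drops to a single bond, and the triple bond C3-C7 becomes a double bond. The product `CN1CC=C(c2ccncc2)N1C(=O)C(F)(F)F` holds a five-membered ring with two adjacent nitrogens. As drawn, from left to right, this step is a 1,3-dipolar cycloaddition of an azomethine imine to an alkyne.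

How high does the saddle point lie between these structures? How does that height depend on the kind of energy, on the level of theory and on the medium?

Barriers are counted from the separated molecules; unless something else is named they are given in electronic energy, in the gas phase, at ωB97M-V/def2-TZVP//B3LYP-D3(BJ)/def2-SVP. The calculation gives a barrier of 10.7 kcal/mol in electronic energy above the separated molecules at ωB97M-V/def2-TZVP//B3LYP-D3(BJ)/def2-SVP in the gas phase.

Now the kinds of energy, one after the other, starting from that bare electronic value. With zero-point energy included, the step shows a barrier of 11.2 kcal/mol in electronic energy with zero-point energy above the separated molecules at ωB97M-V/def2-TZVP//B3LYP-D3(BJ)/def2-SVP in the gas phase. As enthalpy, the step has a barrier of 11.0 kcal/mol in enthalpy above the separated molecules at ωB97M-V/def2-TZVP//B3LYP-D3(BJ)/def2-SVP in the gas phase. Free energy opens the next question, how the thermal terms are treated and which reference state applies. The harmonic treatment at a pressure reference yields a barrier of 24.5 kcal/mol in free energy (harmonic, 1 atm) above the separated molecules at ωB97M-V/def2-TZVP//B3LYP-D3(BJ)/def2-SVP in the gas phase. The alternative treatment of the low modes yields a barrier of 25.3 kcal/mol in free energy (low modes after Grimme, 1 atm) above the separated molecules at ωB97M-V/def2-TZVP//B3LYP-D3(BJ)/def2-SVP in the gas phase. The standard state of a free energy for a dissolved species is the reference concentration at which that species is counted. On that concentration basis, the harmonic treatment yields a barrier of 22.6 kcal/mol in free energy (harmonic, 1 M) above the separated molecules at ωB97M-V/def2-TZVP//B3LYP-D3(BJ)/def2-SVP in the gas phase. The low-mode treatment on the same basis yields a barrier of 23.4 kcal/mol in free energy (low modes after Grimme, 1 M) above the separated molecules at ωB97M-V/def2-TZVP//B3LYP-D3(BJ)/def2-SVP in the gas phase.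

What do other levels give on the same geometries? Keeping the structures of the saddle point and of the minima on both sides as B3LYP-D3(BJ)/def2-SVP gave them, the barrier in electronic energy above the separated molecules in the gas phase is 2.8 kcal/mol at B3LYP-D3(BJ)/def2-SVP, 7.8 kcal/mol at B3LYP-D3(BJ)/def2-TZVP, 6.8 kcal/mol at M06-2X/6-31G(d), 2.2 kcal/mol at PBE0-D3(BJ)/def2-SVP and 10.7 kcal/mol at ωB97M-V/def2-TZVP. Three of these values can be read against the value at the level of the geometry, one at a time. First, set against B3LYP-D3(BJ)/def2-SVP, B3LYP-D3(BJ)/def2-TZVP//B3LYP-D3(BJ)/def2-SVP raises the barrier, counted from the separated molecules, by 5.0 kcal/mol, both in electronic energy in the gas phase. Second, set against B3LYP-D3(BJ)/def2-SVP, M06-2X/6-31G(d)//B3LYP-D3(BJ)/def2-SVP raises the barrier, counted from the separated molecules, by 4.0 kcal/mol, both in electronic energy in the gas phase. Third, set against B3LYP-D3(BJ)/def2-SVP, PBE0-D3(BJ)/def2-SVP//B3LYP-D3(BJ)/def2-SVP moves the barrier, counted from the separated molecules, by 0.6 kcal/mol, which counts as about the same, both in electronic energy in the gas phase.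

Two continuum media remain, each in two models. For the first, going from the gas phase to a conductor-like polarizable continuum model of acetonitrile at B3LYP-D3(BJ)/def2-SVP, in electronic energy, raises the barrier, counted from the separated molecules, by 1.9 kcal/mol, and going from the gas phase to the SMD (solvation model based on density) continuum model of acetonitrile at B3LYP-D3(BJ)/def2-SVP, in electronic energy, moves the barrier, counted from the separated molecules, by 1.0 kcal/mol, which counts as about the same. For the second, going from the gas phase to a conductor-like polarizable continuum model of toluene at B3LYP-D3(BJ)/def2-SVP, in electronic energy, raises the barrier, counted from the separated molecules, by 1.2 kcal/mol, and going from the gas phase to the SMD (solvation model based on density) continuum model of toluene at B3LYP-D3(BJ)/def2-SVP, in electronic energy, moves the barrier, counted from the separated molecules, by 0.8 kcal/mol, which counts as about the same.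

Last comes the place where the step leads. The path has a reaction energy of -46.2 kcal/mol in electronic energy between the minima at the two ends of the path at B3LYP-D3(BJ)/def2-SVP in the gas phase. The path has a reaction energy of -47.0 kcal/mol in electronic energy between the minima at the two ends of the path at ωB97M-V/def2-TZVP//B3LYP-D3(BJ)/def2-SVP in the gas phase.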